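`CC(=O)C[CH2:4][c:2]1[n:6][o:5][c:9](=O)[o:3]1`

What has to be known before any barrier for this step is trusted? First, what stands on the reacting atoms. C2 is a ring carbon and carries the chain through the methylene C4, and one further methylene joins C4 to a ketone group. The ring has five atoms, C2, N6, O5, C9 and O3, and C9 also bears a carbonyl oxygen outside the ring. N6 is bonded to C2 and to O5.

The step as drawn is `CC(=O)C[CH2:4][c:2]1[n:6][o:5][c:9](=O)[o:3]1>>CC(=O)C[CH2:4][N:6]=[C:2]=[O:3].O=[C:9]=[O:5]`. The step drawn here, read from left to right, is a loss of carbon dioxide from a dioxazolone to an isocyanate (the Lossen type).

What must change? C4-C2 breaks and C4-N6 forms, so the chain passes from carbon to nitrogen. N6-O5 and C9-O3 break, and that frees the carbon dioxide made of C9, O5 and the carbonyl oxygen. C2-O3 rises to a double bond in the isocyanate, and O5-C9 rises to a double bond in the carbon dioxide.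

The drawing says nothing about energy. How high is the saddle point of this change, and how much does that height depend on the level? The saddle point and the minima on both sides were optimised at B3LYP-D3(BJ)/def2-SVP, and every other level here is a single point on those geometries. One convention is needed: barriers are counted from the reactant at its lowest located minimum; unless something else is named they are given in electronic energy, in the gas phase, at B3LYP-D3(BJ)/def2-SVP.

A sceptic asks for the shifts before the heights. The first check keeps the basis set: going from B3LYP-D3(BJ)/def2-SVP to B3LYP/def2-SVP//B3LYP-D3(BJ)/def2-SVP, in electronic energy in the gas phase, moves the barrier, counted from the reactant at its lowest located minimum, by 0.4 kcal/mol, which counts as about the same. The second check changes functional and basis set at once: going from B3LYP-D3(BJ)/def2-SVP to ωB97X-D/def2-TZVP//B3LYP-D3(BJ)/def2-SVP, in electronic energy in the gas phase, raises the barrier, counted from the reactant at its lowest located minimum, by 3.7 kcal/mol. Its neighbour has the same basis set: going from B3LYP-D3(BJ)/def2-SVP to ωB97M-V/def2-TZVP//B3LYP-D3(BJ)/def2-SVP, in electronic energy in the gas phase, raises the barrier, counted from the reactant at its lowest located minimum, by 3.3 kcal/mol. One level remains, with another basis set again: going from B3LYP-D3(BJ)/def2-SVP to M06-2X/6-31G(d)//B3LYP-D3(BJ)/def2-SVP, in electronic energy in the gas phase, raises the barrier, counted from the reactant at its lowest located minimum, by 10.2 kcal/mol.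

A shift leaves the height itself open. What are the barriers, level by level? The calculation starts from a 39.7 kcal/mol barrier in electronic energy above the reactant at its lowest located minimum at B3LYP-D3(BJ)/def2-SVP in the gas phase. Next comes a 39.3 kcal/mol barrier in electronic energy above the reactant at its lowest located minimum at B3LYP/def2-SVP//B3LYP-D3(BJ)/def2-SVP in the gas phase. The following single point yields a 43.5 kcal/mol barrier in electronic energy above the reactant at its lowest located minimum at ωB97X-D/def2-TZVP//B3LYP-D3(BJ)/def2-SVP in the gas phase. Its neighbour yields a 43.0 kcal/mol barrier in electronic energy above the reactant at its lowest located minimum at ωB97M-V/def2-TZVP//B3LYP-D3(BJ)/def2-SVP in the gas phase. The remaining single point yields a 49.9 kcal/mol barrier in electronic energy above the reactant at its lowest located minimum at M06-2X/6-31G(d)//B3LYP-D3(BJ)/def2-SVP in the gas phase.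

What separates the two ends of the step, the reactant on one side and the isocyanate with carbon dioxide on the other? The optimised structures give a -38.7 kcal/mol reaction energy in electronic energy between the separate, relaxed molecules of the two sides at B3LYP-D3(BJ)/def2-SVP in the gas phase. Next comes a -42.0 kcal/mol reaction energy in electronic energy between the separate, relaxed molecules of the two sides at B3LYP/def2-SVP//B3LYP-D3(BJ)/def2-SVP in the gas phase. The following single point yields a -39.6 kcal/mol reaction energy in electronic energy between the separate, relaxed molecules of the two sides at ωB97X-D/def2-TZVP//B3LYP-D3(BJ)/def2-SVP in the gas phase. Its neighbour yields a -35.4 kcal/mol reaction energy in electronic energy between the separate, relaxed molecules of the two sides at ωB97M-V/def2-TZVP//B3LYP-D3(BJ)/def2-SVP in the gas phase. The remaining single point yields a -30.1 kcal/mol reaction energy in electronic energy between the separate, relaxed molecules of the two sides at M06-2X/6-31G(d)//B3LYP-D3(BJ)/def2-SVP in the gas phase.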